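How does this azide join this alkene, and what barrier belongs to the step?

Let us begin with the groups on the reacting atoms, in the reaction as drawn: `N#CC[N:4]=[N+:8]=[N-:1].C/[CH:9]=[CH:5]/C#N>>C[C@H:9]1[N:1]=[N:8][N:4](CC#N)[C@@H:5]1C#N`. As drawn, from left to right, this step is a 1,3-dipolar cycloaddition of an azide to an alkene.

Take the azide from its substituted end. N4 carries a cyanomethyl group, a methylene carbon that bears a cyano group. N4 is joined by a double bond to N8, the middle nitrogen, which has a formal positive charge. N8 is joined by a double bond to N1, the end nitrogen, which has a formal negative charge and carries no substituent.

The alkene has C5 and C9 as the two carbons of its double bond. C5 carries a cyano group and one hydrogen, and C9 carries a methyl group and one hydrogen. As drawn, the cyano group and the methyl group stand trans across C5-C9.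

Now to the bonds that change. Each of the two new bonds joins an end of the azide to a carbon of the alkene: N4-C5 forms, and N1-C9 forms. By the labels, the nitrogen with the cyanomethyl group meets the carbon with the cyano group, and the end nitrogen meets the carbon with the methyl group. N4-N8 drops to a single bond, and C5-C9 drops to a single bond. N8-N1 is drawn as a double bond on both sides of the arrow. The formal charges on N8 and N1 are absent from the drawn product.

What is new in the product is a ring of five atoms, closed by N4-C5 and N1-C9. N4 is now a ring nitrogen with three single bonds, one of them to the cyanomethyl group.

B3LYP-D3(BJ)/def2-SVP, gas phase, for energies, geometries and harmonic frequencies alike; in this class two molecules meet at the saddle point, and both barriers count from the separated molecules. Added here is the change in zero-point energy, the energy that a molecule's vibrations keep even at absolute zero. In electronic energy 14.1 kcal/mol, with zero-point energy 15.4 kcal/mol: this reaction's correction comes to +1.3 kcal/mol. 470 reactions counted for the class: a median correction of +1.1 kcal/mol, four in five between +0.9 kcal/mol and +1.4 kcal/mol. For a further reaction of the class: its electronic barrier plus 1.1 kcal/mol, margin 0.3 kcal/mol: enough in at least four of five counted reactions. Here: 15.2 kcal/mol by the sum, 15.4 kcal/mol by the calculation: 0.2 kcal/mol apart, inside the margin.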